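What has to change, bond by bond, in `O=[C:7]1[CH2:4][CH2:6][N:9]1c1ccc(C(F)(F)F)cc1>>O=[C:7]=[N:9]c1ccc(C(F)(F)F)cc1.[CH2:4]=[CH2:6]`?

Two bonds have to break, C4-C7 and C6-N9, and these two share no atom. C4-C6 rises to a double bond, and N9-C7 rises to a double bond. No bond joins two atoms that are unbonded in the reactant. As drawn, from left to right, this step is a [2+2] cycloreversion of a beta-lactam to an alkene and an isocyanate.

Start with the left side, which is one molecule, `O=[C:7]1[CH2:4][CH2:6][N:9]1c1ccc(C(F)(F)F)cc1`. Its ring has four members, and going round it you meet N9, C7, C4 and C6, with C6 joined back to N9. C7 is the carbonyl carbon: it has a double bond to oxygen, and its two ring neighbours are N9 and C4. C4 and C6 are methylene carbons, each bearing two hydrogens and no other group. N9 is the ring nitrogen, and its third bond goes to a benzene ring, which carries a trifluoromethyl group para to the nitrogen.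

The right side has two separate molecules. One is the isocyanate `O=[C:7]=[N:9]c1ccc(C(F)(F)F)cc1`, in which C7 stands between oxygen and N9 and has just these two neighbours. N9 now has two neighbours as well, C7 and a carbon of the benzene ring. The other is ethene, `[CH2:4]=[CH2:6]`, made up of C4 and C6 with their hydrogens.

One set of geometries, optimised at B3LYP-D3(BJ)/def2-SVP, serves both levels; each reaction energy is taken between the separate, relaxed molecules of the two sides; the comparison is of electronic energies in the gas phase.

At B3LYP/def2-SVP this step's reaction energy is 16.7 kcal/mol; at B3LYP-D3(BJ)/def2-SVP it is 21.7 kcal/mol; the shift is +5.0 kcal/mol.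

Among the 46 steps counted for this class, the median shift is +5.2 kcal/mol and eight of ten fall between +4.4 kcal/mol and +6.2 kcal/mol; this step is among those counted and lies inside that span.

For a further step of this class, its reaction energy at B3LYP/def2-SVP plus 5.2 kcal/mol stands for the one at B3LYP-D3(BJ)/def2-SVP; the margin is 1.0 kcal/mol (how far the span above reaches from its median); the margin tells how well the one level can stand in for the other in this class, not how accurate either is.

Applied to this step, the rule turns 16.7 kcal/mol into 21.9 kcal/mol (plus 5.2 kcal/mol), where B3LYP-D3(BJ)/def2-SVP gives 21.7 kcal/mol; 0.2 kcal/mol apart, inside the margin.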